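What does it take to stitch these two small molecules into one ring, and do both new bonds close in a single event? Start with the drawing: `c1csc([C:6]#[N+:4][O-:3])c1.CN(C)[C:8]#[N:7]>>CN(C)[c:8]1[o:3][n:4][c:6](-c2cccs2)[n:7]1`. As drawn, from left to right, this step is a 1,3-dipolar cycloaddition of a nitrile oxide to a cyano group. Partner A is `[O-:3][N+:4]#[C:6]c1cccs1`, which bears O3, N4 and C6, and partner B is `CN(C)[C:8]#[N:7]`, which bears N7 and C8.

Now read the structures with me. In partner A, C6 carries a five-membered ring containing sulfur and is triply bonded to N4, and N4, with its formal positive charge, holds O3, with its formal negative charge. In partner B, C8 carries the dimethylamino group and is triply bonded to N7. Two bonds form, C6-N7 and O3-C8, and the new ring holds O3, N4, C6, N7 and C8. You see C6-N4 and N7-C8 drawn as triple bonds in the partners, and both end up inside that ring.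

So what should you ask? Which partner gives electrons to the other? Do the two new bonds close in one stage, or does an intermediate appear on the way? Take electrons to begin with: The gap from the HOMO of partner B to the LUMO of partner A at B3LYP-D3(BJ)/def2-SVP, 4.9 eV, is smaller than the gap from the HOMO of partner A to the LUMO of partner B at B3LYP-D3(BJ)/def2-SVP, 7.3 eV. By bond order is meant the Wiberg bond order in the IAO basis, by charge the IAO charge. At the saddle point, partner B has given up 0.04 e of charge at the transition state.

Let us go to that saddle point, where the reacting atoms form a ring of five atoms. How long are the new bonds there? The optimised structure has 2.02 Å for C6-N7 and 2.38 Å for O3-C8 at the transition state. Their bond orders? You find C6-N7 with a bond order of 0.32 and O3-C8 with a bond order of 0.17. And the bonds already present? Here you have N4-O3 with a bond order of 1.35, C6-N4 with a bond order of 2.06 and N7-C8 with a bond order of 2.44.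

How far has each new bond come? C6-N7 stands at 26% of its change in bond order, and O3-C8 stands at 15% of its change in bond order. Where does that place the saddle point on the path? On average the two forming bonds stand at 21% of their change in bond order, and the saddle point is early. What about the sequence? Along the path O3-C8 lags behind C6-N7, and along the path the bonds change in one stage.

Now, how high is the pass? What follows is electronic energy at B3LYP-D3(BJ)/def2-SVP in the gas phase, with each barrier counted from the complex of the two partners, wherever nothing else is named. For this step the calculation gives a barrier of 18.2 kcal/mol above the complex of the two partners, in electronic energy at B3LYP-D3(BJ)/def2-SVP in the gas phase. And where does the path finish? In the calculation the step ends with a reaction energy of -54.4 kcal/mol between the minima at the two ends of the path, in electronic energy at B3LYP-D3(BJ)/def2-SVP in the gas phase.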